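Both reactants carry the same skeleton. In the hydroxy member, `[H]/[O+]=[C-:1]/[C:8](=[CH:5]\O)[CH3:6]`, C8 sits in the middle: it is bonded to the carbon C1 that bears the protonated oxygen, to the methyl carbon C6, and by a double bond to C5. In the methyl member, `[H]/[O+]=[C-:1]/[C:8](=[CH:5]\C)[CH3:6]`, nothing differs except the group on C5, a methyl group where the other has a hydroxy group. The products are `[CH3:6][CH:5](O)[C:8]#[C:1]O` and `C[CH:5]([CH3:6])[C:8]#[C:1]O`. Setting reactant and product side by side, the methyl carbon changes its place: C5-C6 forms and C6-C8 breaks, and the three carbons C5, C6 and C8 make up a ring of three atoms at the saddle point. The varied group therefore sits directly on an atom that gains a bond, the carbon that receives the methyl group.

The forecaster reasoned that the shifting methyl group would bring its bonding pair along, so that C5 should turn electron-deficient at the transition state. It reasoned that a lone pair of a hydroxy oxygen on C5 could feed that deficiency, while a methyl group there would do little. The forecaster thought that the same oxygen would polarise the double bond toward C8, the direction in which the electrons should move. The forecaster argued that part of this donation would be present in the reactant as well, and that this should blunt the gain. From that weighing it expected the hydroxy member to have the advantage in barrier.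

To put energies on this, barriers are counted from the reactant as the data set optimised it on its own; unless something else is named they are given in electronic energy, in the gas phase, at B3LYP-D3/TZVP. The energies are the RGD1 data set's own, at B3LYP-D3/TZVP; the set assigned each saddle point to its reaction with a trained classifier and reports no path followed from any of them at a DFT level; bond orders and charges are ours, at B3LYP-D3(BJ)/def2-SVP on the data set's geometries. For the pair the calculation gives that the barrier in electronic energy at B3LYP-D3/TZVP in the gas phase (above the reactant as the data set optimised it on its own) of the hydroxy member lies 1.3 kcal/mol below that of the methyl member. On which member comes out below: the blind forecast that the hydroxy member would have the lower barrier holds: the barrier in electronic energy at B3LYP-D3/TZVP in the gas phase (above the reactant as the data set optimised it on its own) for the methyl member, 55.8 kcal/mol, is higher than that for the hydroxy member, 54.5 kcal/mol. On the size of the gap: the blind forecast of 3.0 kcal/mol for the gap by which the hydroxy member would lie below the other, both barriers taken in electronic energy at B3LYP-D3/TZVP in the gas phase (above the reactant as the data set optimised it on its own), came out 1.7 kcal/mol too large, which counts as a hit.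

Next come the two transition states, and by bond order is meant the Wiberg bond order in the IAO basis, by charge the IAO charge, at B3LYP-D3(BJ)/def2-SVP on the data set's geometries. On the two bonds of the shifting methyl group, the calculation finds that C5-C6 and C6-C8 are about equally far along at the transition state of the methyl member. Set side by side, the two members are about the same in the mean share of their change in bond order that the two forming and breaking bonds have made and the synchronicity, all at the transition state, and the transition state is central in both members.

The charges are the next thing to ask about, beginning with the carbon that bears the varied group. According to the calculation, the charge on C5 at the transition state of the methyl member, 0.00 e, is more negative than that at the transition state of the hydroxy member, 0.18 e. For the migrating methyl carbon, the charge on C6 at the transition state of the hydroxy member, -0.37 e, is more negative than that at the transition state of the methyl member, -0.33 e. For the carbon that gives it up, the charge on C8 at the transition state of the methyl member, -0.12 e, is more positive than that at the transition state of the hydroxy member, -0.16 e.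

What remains is the product side of each step, where the calculation gives that the reaction energy in electronic energy at B3LYP-D3/TZVP in the gas phase (between the molecules of the two sides, each as the data set optimised it on its own) for the hydroxy member, -2.0 kcal/mol, is higher than that for the methyl member, -13.7 kcal/mol.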